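The bonds of this step change in a ring of four atoms at the saddle point. Which reaction is it? The reaction as drawn is `N[C:8](=O)[NH:5][CH2:4][O:1]O>>[NH:5]=[CH2:4].N[C:8](=O)[O:1]O`. The steps classed with this one are steps that start from one molecule, taken from two public data sets and computed anew; they share one pattern of bonds with it: a carbon-oxygen bond forms, a carbon-nitrogen bond breaks, a carbon-oxygen bond breaks and a carbon-nitrogen single bond becomes a double bond. Of a structure only the changing bonds, and which of them have an atom in common, decide on membership; 10 non-hydrogen atoms is the largest member's size.

What is the reactant? It is a urea with a hydroperoxymethyl group on one nitrogen. C8 is the carbonyl carbon: it bears the carbonyl oxygen, an amino group and N5. N5 bears one hydrogen and links C8 to the methylene carbon C4. C4 bears O1, and O1 bears the hydroxyl group of the peroxide.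

Which bonds change? The four reacting atoms are C8, N5, C4 and O1. Between them, C8-O1 forms, N5-C8 breaks, C4-O1 breaks, and C4-N5 rises to a double bond.

What stands at the end of the step? There are two molecules. C4 and N5 stand in methanimine, where a double bond joins them, C4 bears two hydrogens and N5 bears one. C8 and O1 stand in peroxycarbamic acid, where C8 now bears O1 in the place of N5.

In this class one molecule passes through the saddle point; its barriers here are measured from the minimum at the reactant end of the path, at B3LYP-D3(BJ)/def2-SVP, gas phase, on that level's own geometries and harmonic frequencies. To the electronic barrier is added the change in zero-point energy, the energy that a molecule's vibrations keep even at absolute zero. This step's barrier: 65.8 kcal/mol in electronic energy, 63.2 kcal/mol with zero-point energy; the correction is -2.6 kcal/mol. 134 steps of the class are counted: their median correction is -3.2 kcal/mol, and four of five run from -4.0 kcal/mol to -2.3 kcal/mol; this step's correction lies inside that range. On a further step of the class take 3.2 kcal/mol off the electronic barrier and keep a margin of 0.9 kcal/mol: that held in at least four of five counted steps. For this step the median correction gives 62.6 kcal/mol, the computed barrier 63.2 kcal/mol: a gap of 0.6 kcal/mol, inside the margin.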